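`C[CH2:9][CH:1]=O.N/[CH:2]=[CH:4]\O`

How far is the barrier of this step corrected, which way, and what margin do I keep on a further step like it?

The ring of atoms in which the bonds change holds four reacting atoms at the saddle point, C1, C9, C2 and C4, in the reaction `C[CH2:9][CH:1]=O.N/[CH:2]=[CH:4]\O>>C[CH2:9][CH:2](N)[CH:4](O)[CH:1]=O`. This step is classed by the bonds that change in it: two carbon-carbon bonds form, a carbon-carbon bond breaks and a carbon-carbon double bond becomes a single bond; the other members are steps that start from two molecules, taken from a public data set and computed anew, that share this pattern. Of a structure only the changing bonds, and which of them have an atom in common, decide on membership; 10 non-hydrogen atoms is the largest member's size.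

Start with the two molecules. One is propanal, an aldehyde of three carbons. C1 is its aldehyde carbon, with a double bond to oxygen and one hydrogen, and C9 is the methylene carbon joined to C1, which bears the methyl group. The other molecule is an enol with an amino group on one alkene carbon and a hydroxyl group on the other. C2 bears the amino group and one hydrogen, C4 bears the hydroxyl group and one hydrogen, and a double bond joins C2 to C4. Neither molecule carries a formal charge.

Now the changes between the labelled atoms. C1-C9 breaks, which parts the aldehyde group from the ethyl group of propanal. C1-C4 forms as a new bond from the aldehyde carbon to the enol carbon bearing the hydroxyl group. C2-C9 forms as a new bond from the methylene carbon to the enol carbon bearing the amino group. C2-C4 drops to a single bond. The two molecules end as one open chain: C2 now bears the ethyl group beside its amino group, and C4 bears the aldehyde group beside its hydroxyl group.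

In this class two molecules meet at the saddle point; its barriers here are measured from the separated molecules, at B3LYP-D3(BJ)/def2-SVP, on that level's own geometries and harmonic frequencies, each gas ideal at 1 atm, 298.15 K. To reach a free energy of activation the electronic barrier is corrected for zero-point energy, for thermal enthalpy and, through minus the temperature times its change, for entropy. In electronic energy the barrier is 41.9 kcal/mol, in free energy 56.2 kcal/mol: this step's correction comes to +14.3 kcal/mol. The entropy term alone comes to +14.2 kcal/mol: at the saddle point two molecules move as one unit, and free motion has turned into vibration. The class is counted over 186 steps: their median correction is +13.8 kcal/mol, and four in five of them fall between +12.2 kcal/mol and +15.2 kcal/mol; the step told here lies inside that range. For a further step of the class: its electronic barrier plus 13.8 kcal/mol, margin 1.6 kcal/mol: enough in at least four of five counted steps. 41.9 kcal/mol plus 13.8 kcal/mol makes 55.7 kcal/mol; computed: 56.2 kcal/mol; the gap, 0.5 kcal/mol, lies inside the margin.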